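Start with what sits on or next to the reacting atoms in `[CH:4]#[N+:8][NH-:5].c1cncc([C:7]#[CH:9])c1>>c1cncc(-[c:7]2[cH:4][n:8][nH:5][cH:9]2)c1`. As drawn, from left to right, this step is a 1,3-dipolar cycloaddition of a nitrile imine to an alkyne.

The nitrile imine carries nothing beyond hydrogen. C4 bears one hydrogen, and N5 bears one hydrogen. N8 stands between them and bears none. As drawn, C4 is triple-bonded to N8, which holds the formal positive charge, and N8 is singly bonded to N5, which holds the formal negative charge.

The alkyne is a pyridine with an ethynyl group on it. C7 is the inner alkyne carbon and is bonded to the pyridine ring. C9 is the terminal alkyne carbon and bears one hydrogen. On the six-membered pyridine ring, C7 is attached to a ring carbon that has one further ring carbon between it and the ring nitrogen. None of the pyridine ring atoms carries a label, and the ring takes no part in the bond changes.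

Two bonds form between the two molecules. C4-C7 forms between the carbon end of the nitrile imine and the alkyne carbon that holds the pyridine ring. N5-C9 forms between the nitrogen end of the nitrile imine and the terminal alkyne carbon. The pairing can be read straight off the labels: the substituted alkyne carbon meets carbon, and the unsubstituted one meets nitrogen.

N8 gains no new neighbour, and it stays joined to both C4 and N5. The drawn triple bonds C4-N8 and C7-C9 are both gone from the product, where these atom pairs stand as ring bonds. The formal charges on N8 and N5 are gone as well, and the product is drawn neutral.

What is new in the product is a pyrazole ring made up of C4, N8, N5, C9 and C7, with the pyridine ring on C7 and hydrogen on C4, N5 and C9.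

B3LYP-D3(BJ)/def2-SVP for energies, geometries and harmonic frequencies alike, ideal gases at 298.15 K and 1 atm each; in this class two molecules meet at the saddle point, and barriers count from the separated molecules. A Gibbs free energy of activation adds to the electronic barrier the changes in zero-point energy, thermal enthalpy and, times minus the temperature, entropy. In electronic energy 6.8 kcal/mol, in free energy 18.9 kcal/mol: this reaction's correction comes to +12.1 kcal/mol. Two molecules become one unit at the saddle point, so free motion turns into vibration: the entropy term alone comes to +11.6 kcal/mol. Over 108 counted reactions of the class: a median of +12.3 kcal/mol, +11.3 kcal/mol to +13.9 kcal/mol for four in five; here it lies inside that range. What to try on a further reaction of the class: add 12.3 kcal/mol, allow a margin of 1.6 kcal/mol; at least four cases in five stayed inside that. Here: 6.8 kcal/mol plus 12.3 kcal/mol makes 19.1 kcal/mol, against 18.9 kcal/mol computed: 0.2 kcal/mol apart, inside the margin.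

How often such an estimate holds was counted on some computed cases of the class; for further cases it may hold less often.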